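How far along its path does the saddle point of this step lie, and where does that place the step among others of its class?

In `c1ccc([C@:5]23[CH:8]=[CH:11][C@H:3]([CH:6]=[CH:2]2)[CH2:9][CH2:4]3)nc1>>c1ccc(-[c:5]2[cH:8][cH:11][cH:3][cH:6][cH:2]2)nc1.[CH2:9]=[CH2:4]`, the one substituent on the reacting atoms is a pyridine ring, attached at C5 through the ring carbon next to its nitrogen. C5 carries no hydrogen: its four neighbours are that pyridine carbon, C8, C2 and C4. C3, the opposite bridgehead, carries one hydrogen, and its other neighbours are C11, C6 and C9. C8, C11, C6 and C2 each bear one hydrogen, and C9 and C4 are methylene groups. The nitrogen of the pyridine ring stands two bonds from C5 and bears no group.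

The step drawn here, read from left to right, is a retro-Diels-Alder loss of an alkene from a bicyclooctadiene to an arene.

The products are `[cH:3]1[cH:11][cH:8][c:5](-c2ccccn2)[cH:2][cH:6]1`, a phenylpyridine, and `[CH2:9]=[CH2:4]`, ethene. Three two-carbon bridges span C5 and C3 in the reactant: one of C8 and C11, one of C2 and C6, and one of C4 and C9. Two of these are alkene bridges, with C8-C11 and C6-C2 drawn as double bonds. The third is saturated, with C9-C4 drawn as a single bond.

Two bonds break, and both belong to the saturated bridge: C5-C4 breaks at one end of it, and C3-C9 breaks at the other. These two breaks free the bridge as a molecule of ethene, in which C9-C4 rises to a double bond. C5, C8, C11, C3, C6 and C2 make up the carbon ring that remains, and it ends as the benzene ring of the product. In that ring C5-C8, C5-C2, C11-C3 and C3-C6, drawn as single bonds in the reactant, gain double-bond character. C8-C11 and C6-C2 are drawn as double bonds in the reactant and as ring bonds of the benzene ring in the product. C5 and C3 end as ring carbons opposite each other, C5 bearing the pyridine ring and C3 its hydrogen. The bond from C5 to the pyridine ring stands in both reactant and product, and no bond of the pyridine ring changes. The two breaking bonds differ as drawn: C5-C4 ends at the carbon with the pyridine ring, and C3-C9 at the carbon with the hydrogen.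

How far a bond has come means the share that it has made of its change in Wiberg bond order between the path's two ends; energies are electronic, at B3LYP-D3(BJ)/def2-SVP, in the gas phase, counted from the minimum at the reactant end of the path. The step has a barrier of 25.5 kcal/mol and a reaction energy of -11.9 kcal/mol. The saddle point has C5-C4 at 2.16 Å (bond order 0.43) and C3-C9 at 2.02 Å (bond order 0.52). The 114 steps of its class, computed alike, have a median of 51% for how far the two breaking bonds have come at the saddle point, and eight of ten lie between 49% and 52%; here it is 49% on the mean: this step lies at the lower edge of that span, within a point of its end. Halved at the median of their reaction energies, -5.2 kcal/mol, these steps show a median of 50% at the saddle points of the more downhill half and of 52% in the other half: in this class the bonds have come less far at the saddle points of the more downhill steps; this step is of the more downhill half. Beside two other classes computed alike, from the most downhill on, each with its median reaction energy and the median of how far the bonds have come at its saddle points: 229 steps of the kind a 1,3-dipolar cycloaddition of a nitrone to an alkyne: -43.2 kcal/mol, 31%; 38 steps of the kind a concerted [3,3] rearrangement of an O-allylic thiono compound to the S-allylic thiolo compound: -10.3 kcal/mol, 43%; this step's own class, 114 steps: -5.2 kcal/mol, 51%. Eight of ten or more of the steps of this step's class keep within 2 points of its median; allow for as much on a next step of the class; less far the more downhill that next step is. For steps of this kind the more reliable ωB97M-V/def2-TZVP puts the barrier about 7 kcal/mol higher than B3LYP-D3(BJ)/def2-SVP does, which would make it about 32 kcal/mol for this step. For steps of this kind ωB97M-V/def2-TZVP puts the reaction energy about 5 kcal/mol higher than B3LYP-D3(BJ)/def2-SVP does, which would make it about -7 kcal/mol for this step. At ωB97M-V/def2-TZVP the median reaction energy for this step's class would be about 0 kcal/mol in place of -5.2 kcal/mol.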